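`CO/[C:2](=[N:1]\C)[N-:7][N+:6]#[C:3]c1cccc([N+](=O)[O-])c1`

A methoxy group sits on C2, a methyl group on N1 and a meta-nitrophenyl group on C3 in `CO/[C:2](=[N:1]\C)[N-:7][N+:6]#[C:3]c1cccc([N+](=O)[O-])c1>>CO[c:2]1[n:1](C)[c:3](-c2cccc([N+](=O)[O-])c2)[n:6][n:7]1`. As drawn, from left to right, this step is a ring closure of an N-imidoyl nitrile imine to a 4H-1,2,4-triazole.

How are these atoms linked in the reactant? The reactant `C/[N:1]=[C:2](/[N-:7][N+:6]#[C:3]c1cccc([N+](=O)[O-])c1)OC` is an open chain, neutral overall, and its backbone runs N1, C2, N7, N6, C3. N1 is joined to C2 by a double bond, and C2 is joined to N7 by a single bond. N7 carries a formal negative charge and has a single bond to N6. N6 carries a formal positive charge and has a triple bond to C3. C3 has no bond to N1 in this structure.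

Which bond must form? C3-N1 forms, and it joins the two ends of that backbone.

Which other bonds are drawn differently on the two sides? C2-N1 drops to a single bond. N7-C2 rises to a double bond. C3-N6 is drawn triple in the reactant and double in a Kekulé form of the product.

What is new in the product? The product `CO[c:2]1[n:7][n:6][c:3](-c2cccc([N+](=O)[O-])c2)[n:1]1C` has a five-membered ring of C2, N1, C3, N6 and N7, drawn aromatic. N1 now has three single bonds, to C2, to C3 and to its methyl group. C3 now bears N1, N6 and its aryl group. The formal charges of N7 and N6 are gone.

The geometries come from B3LYP-D3(BJ)/def2-SVP; the barriers, electronic energies in the gas phase, count from the reactant at its lowest located minimum. This step's barrier reads 7.0 kcal/mol at B3LYP/def2-SVP and 5.4 kcal/mol at B3LYP-D3(BJ)/def2-SVP, a move by -1.6 kcal/mol. The class's own record, 65 steps computed alike: a median move of -1.5 kcal/mol, eight of ten from -1.7 kcal/mol to -1.1 kcal/mol: this step lies inside that span. The B3LYP-D3(BJ)/def2-SVP barrier of a next step computed alike is estimated from its B3LYP/def2-SVP barrier by adding the class's median, and 0.4 kcal/mol is the allowance: among the steps counted the allowance covered eight of ten or more. Left as they are, this step's two barriers are 1.6 kcal/mol apart; the median puts the sum at 5.5 kcal/mol, a distance of 0.1 kcal/mol: within the allowance. This step belongs to the 65 steps counted.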